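`C[C:3]([CH:7]=[CH2:8])=[CH2:2].N#C[C:6]#[C:9]C#N>>C[C:3]1=[CH:7][CH2:8][C:6](C#N)=[C:9](C#N)[CH2:2]1`

`F[C:3]([CH:7]=[CH2:8])=[CH2:2].N#C[C:6]#[C:9]C#N>>N#C[C:6]1=[C:9](C#N)[CH2:2][C:3](F)=[CH:7][CH2:8]1`

The two reactions drawn here belong to one class: read from left to right, each is a Diels-Alder reaction with an alkyne as the dienophile.

The two structures differ at one position, the group on C3: a methyl group in the methyl member, a fluorine atom in the fluoro member. The diene of the methyl member is isoprene, and in both dienes C3-C2 and C8-C7 are drawn as double bonds. The partner in both reactions is dicyanoacetylene, in which C6 and C9 are joined by a triple bond and each carries a cyano group. In each reaction C8-C6 forms and C2-C9 forms, so the diene ends C2 and C8 become joined to the alkyne carbons. No bond breaks. C3-C2 and C8-C7 drop to single bonds, and C7-C3 rises to a double bond. C6-C9 is a triple bond in the reactant and a double bond in the product. C3 is an inner carbon of the diene and takes neither new bond. It is bonded directly to C2, which takes a new bond, while C7 lies between C3 and C8. Each product is a ring of six carbons, running C2, C3, C7, C8, C6, C9, with double bonds at C7-C3 and C6-C9. C2 and C8 are methylene carbons, and the cyano groups stay on C6 and C9.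

Which barrier is the lower is said only for gaps over 1.0 kcal/mol; the zero of both barriers is the separated molecules; the barriers are told in electronic energy, all of them at B3LYP-D3(BJ)/def2-SVP; each structure is the one optimised in the gas phase, and the solvent model is laid on it by a single point. In the gas phase, the methyl member has a barrier of 10.8 kcal/mol and the fluoro member one of 13.1 kcal/mol: the methyl member has the lower one, by 2.3 kcal/mol. The methyl member's barrier stands at 9.3 kcal/mol and the fluoro member's at 11.5 kcal/mol in a conductor-like polarizable continuum model of toluene: the two lie 2.2 kcal/mol apart, and the methyl member has the lower barrier. From the gas phase to the conductor-like model of toluene the methyl member's barrier moves by -1.5 kcal/mol and the fluoro member's by -1.6 kcal/mol: the gap (the fluoro member's barrier less the methyl member's) goes from +2.3 kcal/mol to +2.2 kcal/mol and so moves by 0.1 kcal/mol. Taking the counted pairs of the class together, 66 pairs of 88 reactions, a single barrier moves by a median of 0.6 kcal/mol, the gap of a pair by a median of 0.2 kcal/mol, signs left aside; eight of ten gaps keep within 0.4 kcal/mol; of the 43 pairs whose gap is called in the gas phase, the order is kept in the conductor-like model of toluene by 42, turned round by none and too close to call for 1; this pair is one of those counted. Should a further pair of this class come up, carry the gap over from the gas phase to the conductor-like model of toluene unchanged and allow 0.4 kcal/mol, which covers eight cases of ten; against a gap's 0.2 kcal/mol, a barrier's own median move is 0.6 kcal/mol: twice as much or more; these numbers leave aside how near the continuum model comes to the truth. The gap of this pair moves by 0.1 kcal/mol, which lies within the 0.4 kcal/mol of eight in ten; the order of the two holds, with the methyl member the lower in the gas phase as in the conductor-like model of toluene.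

How often such an estimate holds was counted on some computed cases of the class; for further cases it may hold less often.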